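Which bonds have to be made and broken in `C[Si:1](C)(C)[C:4](c1c(F)c(F)c(F)c(F)c1F)=[O:3]>>C[Si:1](C)(C)[O:3][C:4]c1c(F)c(F)c(F)c(F)c1F`, and how high is the barrier of that step?

Si1-O3 has to form and Si1-C4 has to break. As drawn, from left to right, this step is a 1,2-shift of silicon from carbon to oxygen in an acylsilane.

Take the structure on the left of the arrow. C4 is a carbonyl carbon with three neighbours: O3, joined to it by a double bond; Si1; and one carbon of a six-membered carbon ring. Each of the other five ring carbons bears a fluorine atom, and the ring is a pentafluorophenyl group. Si1 carries three methyl groups, and C4 is its fourth neighbour. O3 has C4 as its one partner.

Now take the structure on the right. C4-O3 drops to a single bond. O3 has two neighbours, C4 and Si1, and stands as a bridging oxygen between them. Si1 has O3 as its fourth neighbour. C4 has two neighbours in all, O3 and the ring carbon, and it bears no hydrogen. That makes C4 a divalent carbon, and the molecule on the right is a carbene with a silyloxy group on the carbene carbon. Neither structure is drawn with a formal charge on any atom.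

Barriers are heights above the reactant at its lowest located minimum; a solvent model enters by single points alone, on the geometries optimised in the gas phase; one level serves throughout, B3LYP-D3(BJ)/def2-SVP, and the energies are electronic. The barrier of this step is 36.4 kcal/mol in the gas phase, 37.0 kcal/mol in a conductor-like polarizable continuum model of toluene, a shift of +0.6 kcal/mol with the change of medium. Taking the 105 counted steps of the class together, the median of the shifts is +0.5 kcal/mol, and +0.1 kcal/mol to +0.9 kcal/mol is the span of eight in ten; this step is one of the counted; it lies within that span. Turning to a further step of this class, its barrier in the gas phase plus 0.5 kcal/mol stands for the one in the conductor-like model of toluene; the margin on that is 0.4 kcal/mol, the span's greatest distance from the median; that margin is on the change of medium alone; with 0.4 kcal/mol of margin on 0.5 kcal/mol, eight cases of ten share the sign of the shift, while its size runs from +0.1 kcal/mol to +0.9 kcal/mol. This step's barrier by the rule is 36.4 kcal/mol plus 0.5 kcal/mol, which is 36.9 kcal/mol; in the conductor-like model of toluene the calculation finds 37.0 kcal/mol, a distance of 0.1 kcal/mol, inside the margin; the barrier in the gas phase, left as it is, lies 0.6 kcal/mol from the value computed in the conductor-like model of toluene.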